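What happens in this step, and how high is the climb?

Start with what the drawing shows: `FC(F)c1cc[c:7]([O:8]/[CH:9]=[N:3]/c2ccccc2)cc1>>FC(F)c1cc[c:7]([N:3](c2ccccc2)[CH:9]=[O:8])cc1`. On the left, C7 is a carbon of a benzene ring that carries the difluoromethyl group para to C7, and C7 is bonded to O8. O8 is bonded to C9, which carries one hydrogen and a double bond to N3. N3 bears a phenyl ring. On the right, C7 is bonded to N3, and C9 has a double bond to O8. So C7-N3 forms and C7-O8 breaks, while O8-C9 gains double-bond character and C9-N3 drops to a single bond. The step drawn here, read from left to right, is a Chapman rearrangement.

From these structures one would expect N3 to add to C7 through its lone pair, with the ring carrying negative charge during that addition. The forecaster reasoned that the difluoromethyl group should make C7 a keener target, and that the phenyl group on N3 should work against the attack. The forecaster thought that the disturbed ring and the four-membered arrangement would set the height of the barrier. One would expect C7-N3 to change before C7-O8, with addition leading into elimination in two recognizable stages. It reasoned that the transition state should sit midway along the path.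

Now for the calculation. What follows is electronic energy at B3LYP-D3(BJ)/def2-SVP in the gas phase wherever nothing else is named, with each barrier counted from the minimum at the reactant end of the path. The charges are IAO charges and the bond orders are of Wiberg's kind, in the IAO basis.

The atoms to watch are C7, N3 and O8. At 1% of the stretch of the path in which the bonds change the electronic energy at B3LYP-D3(BJ)/def2-SVP in the gas phase is 20.6 kcal/mol above the minimum at the reactant end of the path, with C7-N3 at 2.27 Å (bond order 0.04), C7-O8 at 1.41 Å (0.93).

Where does the transition state lie? The transition state lies at 46% of the stretch of the path in which the bonds change. The blind forecast that the transition state would be central holds: judged by how far the bond changes have come, the transition state is central.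

The climb to that point comes out as a 43.7 kcal/mol barrier in electronic energy above the minimum at the reactant end of the path at B3LYP-D3(BJ)/def2-SVP in the gas phase. The calculation also gives a 42.8 kcal/mol barrier in electronic energy above the minimum at the reactant end of the path at ωB97M-V/def2-TZVP//B3LYP-D3(BJ)/def2-SVP in the gas phase. As for the height, the blind forecast of 34.0 kcal/mol for the barrier in electronic energy above the minimum at the reactant end of the path at B3LYP-D3(BJ)/def2-SVP in the gas phase lies 9.7 kcal/mol under the calculated value.

Do the two bonds at C7 change together or one after the other? C7-N3 is half changed at 47% of the stretch of the path in which the bonds change, and C7-O8 is half changed at 48% of that stretch. The blind forecast that C7-N3 would change before C7-O8 along the path stays open: the calculation does not settle it. The forecast that the path would run in two stages does not hold: along the path the bonds change in one stage.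

Now look at C7-N3 and C7-O8 once more. At 73% of the stretch of the path in which the bonds change the electronic energy at B3LYP-D3(BJ)/def2-SVP in the gas phase is 24.6 kcal/mol above the minimum at the reactant end of the path, with C7-N3 at 1.63 Å (bond order 0.85), C7-O8 at 2.05 Å (0.14).

Mind you, the point at 73% of that stretch is not the path's end: its energy stands 42.5 kcal/mol above the minimum at the product end of the path. The whole step has a -17.9 kcal/mol reaction energy in electronic energy between the minima at the two ends of the path at B3LYP-D3(BJ)/def2-SVP in the gas phase.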